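How high is the barrier for swinging the acyl group of this thiophene amide from one side of the nitrogen to the other? The drawing gives the form at the outset: `c12c(c([c:7]([s:2]1)[NH:1][C:4](=[O:3])[C@H:5](O)C(C)(C)C)C(N)=O)CC(C)(C)OC2(C)C` N1 carries H1 and joins C4, the carbonyl carbon, to C7 of the thiophene ring; C7 is bonded to S2, and the neighbouring ring carbon bears a carboxamide group. The motion is a turn about the bond from carbon to nitrogen of an N-aryl amide. C4 continues to C5, which holds a hydroxyl and a tert-butyl group. Both geometries and energies were computed with a neural network potential, OrbMol v2.

The forecaster read the form at the outset as the less usual amide geometry, with H1 on the side of O3 and C7 beside C5 and its tert-butyl group. The form at the finish, with C7 beside O3 and H1 beside C5, was judged clearly lower in energy, since a plain secondary amide already prefers that arrangement, crowding between the ring and the tert-butyl side added to the preference, and O3 could settle near S2. The hydroxyl, the forecaster reasoned, could adjust in either form and would not reverse this. H1 was taken to keep its hydrogen bond to the neighbouring carboxamide oxygen throughout, adding little to the barrier. The barrier itself seemed lowered twice over: the nitrogen lone pair was shared with the electron-poor thiophene, which weakened the amide double-bond character, and the strained form at the outset sat high, which shortened the climb. At the top the lone pair no longer fed C4, and the forecaster therefore expected C4-N1 to stretch.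

Energies are gas-phase electronic energy, measured from the starting form. The calculation places a saddle point 11.2 kcal/mol above the start. One starting conformer lies behind the barrier. On the barrier the forecaster gave 12.0 kcal/mol, which is 0.8 kcal/mol too high. The finish faces a return barrier of 20.3 kcal/mol. Counted from the start, the final form is 9.1 kcal/mol lower. For the end minus the start the guess was -5.5 kcal/mol, 3.6 kcal/mol too high. The potential imitates ωB97M-V in def2-TZVPD. H1 and C7 trade places: H1 is on the side of O3 at the outset, C7 at the finish. At the top H1 and C7 straddle the carbonyl plane and lean toward O3. At the outset the torsion angle O3-C4-N1-H1 is about 20°, at the top 72°, at the finish about -175°. The torsion O3-C4-N1-C7 reads -69° at the top, against about -175° at the outset and about 0° at the finish. C4-N1 goes from 1.37 Å through 1.43 Å at the top to 1.35 Å. For the axis at the saddle point the guess stood at 1.44 Å, 0.01 Å too long. At the top the total of the bond angles around N1 comes to about 350°; it is 358° at the outset and 360° at the finish. C4-C5 passes from 1.53 Å through 1.51 Å at the top to 1.52 Å. C4-O3 measures 1.20 Å at the top, against 1.22 Å at the outset and 1.22 Å at the finish. Just one of the two ways over the top was followed. C7-N1 turns as well on the way; at the outset the tilt about C7-N1, counted from flat, is about 40°, at the top about 30°, at the finish about 5°.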